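`O=[N+]([O-])c1cccc(C[C:9]#[CH:8])c1.Cl[B:6](Cl)[Cl:3]`

Look at the drawing with me. One molecule is a terminal alkyne: C8 carries a hydrogen, and C9 carries a methylene group that links it to a benzene ring with a nitro group. The other molecule is a boron atom, B6, with three chlorines on it, one of them labelled Cl3. Written out, the reaction is `O=[N+]([O-])c1cccc(C[C:9]#[CH:8])c1.Cl[B:6](Cl)[Cl:3]>>O=[N+]([O-])c1cccc(C/[C:9](=[CH:8]/[Cl:3])[B:6](Cl)Cl)c1`.

As drawn, from left to right, this step is a haloboration of an alkyne, boron and the halogen adding to one side over four centres.

What has to change? The C9-B6 bond forms, the C8-Cl3 bond forms, and the B6-Cl3 bond breaks. That makes two bonds formed and one broken. C9-C8 is drawn triple on the left and double on the right.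

How high is the barrier of this step? And when one saddle point can carry several numbers, which of them do you quote? Let us fix a convention: unless the sentence names something else, read every energy as electronic energy at ωB97M-V/def2-TZVP on geometries from B3LYP-D3(BJ)/def2-SVP in the gas phase and every barrier as measured from the separated molecules.

Begin with the bare electronic energy, where the calculation gives a barrier that comes to 18.0 kcal/mol in electronic energy above the separated molecules at ωB97M-V/def2-TZVP//B3LYP-D3(BJ)/def2-SVP in the gas phase. What happens when you bring in zero-point energy? You get a barrier that comes to 18.6 kcal/mol in electronic energy with zero-point energy above the separated molecules at ωB97M-V/def2-TZVP//B3LYP-D3(BJ)/def2-SVP in the gas phase. And enthalpy? Here you have a barrier that comes to 18.2 kcal/mol in enthalpy above the separated molecules at ωB97M-V/def2-TZVP//B3LYP-D3(BJ)/def2-SVP in the gas phase.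

The free energy of activation is the difference in Gibbs free energy between the saddle point and the starting state, the quantity that enters the rate constant of transition-state theory. For this step you find a barrier that comes to 31.9 kcal/mol in free energy (harmonic, 1 atm) above the separated molecules at ωB97M-V/def2-TZVP//B3LYP-D3(BJ)/def2-SVP in the gas phase. Two choices remain open: the treatment of the low modes and the standard state. Take the low modes first, and the calculation yields a barrier that comes to 32.4 kcal/mol in free energy (low modes after Grimme, 1 atm) above the separated molecules at ωB97M-V/def2-TZVP//B3LYP-D3(BJ)/def2-SVP in the gas phase. Now turn to the standard state, which brings a barrier that comes to 30.1 kcal/mol in free energy (harmonic, 1 M) above the separated molecules at ωB97M-V/def2-TZVP//B3LYP-D3(BJ)/def2-SVP in the gas phase. With both choices made, you arrive at a barrier that comes to 30.5 kcal/mol in free energy (low modes after Grimme, 1 M) above the separated molecules at ωB97M-V/def2-TZVP//B3LYP-D3(BJ)/def2-SVP in the gas phase.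

Up to now, every count has started from the separated molecules. The two molecules also form a complex, and that gives you a second place to start. Take the complex as your zero and you have a barrier that comes to 24.1 kcal/mol in electronic energy above the complex of the two partners at ωB97M-V/def2-TZVP//B3LYP-D3(BJ)/def2-SVP in the gas phase. The free-energy counterpart is a barrier that comes to 26.5 kcal/mol in free energy (harmonic, 1 atm) above the complex of the two partners at ωB97M-V/def2-TZVP//B3LYP-D3(BJ)/def2-SVP in the gas phase.

How far apart do the two zeros lie? Counted from the complex of the two partners the barrier in electronic energy at B3LYP-D3(BJ)/def2-SVP in the gas phase is 8.8 kcal/mol higher than counted from the separated molecules. Keep basis-set superposition in mind: with a double-zeta basis, partners that sit close use each other's basis functions, so the complex and the saddle point both come out a few kcal/mol too low relative to the separated molecules.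

Where does the step lead? The path has a reaction energy that comes to -12.8 kcal/mol in electronic energy between the minima at the two ends of the path at B3LYP-D3(BJ)/def2-SVP in the gas phase. It also has a reaction energy that comes to -11.5 kcal/mol in electronic energy between the minima at the two ends of the path at ωB97M-V/def2-TZVP//B3LYP-D3(BJ)/def2-SVP in the gas phase.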